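The reaction as drawn is `CC1(N)C[C:8](C)(N)[C:2]1=O.[OH2:7]>>CC(N)(C[CH:8](C)N)[C:2](=O)[OH:7]`, and at its centre the carbonyl carbon C2 is bonded to C8, a ring carbon that bears a methyl group and an amino group.

The steps classed with this one are steps that start from two molecules, taken from a public data set and computed anew; they share one pattern of bonds with it: a carbon-hydrogen bond forms, a carbon-oxygen bond forms, a carbon-carbon bond breaks and a hydrogen-oxygen bond breaks. For the class it counts which bonds change and which of them share an atom, nothing else in the molecules; no member has more than 10 non-hydrogen atoms.

What are the two molecules? One is a ketone whose carbonyl carbon belongs to a ring of four carbon atoms. Going round that ring from the carbonyl carbon, one meets a carbon with a methyl group and an amino group, then a methylene carbon, then a second carbon with a methyl group and an amino group. The carbonyl carbon therefore stands between two carbons substituted alike. The other molecule is a single water molecule, its oxygen O7 bonded to H7 and to a second hydrogen.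

Which bonds change? In the ketone, C8-C2 breaks, and this is a bond of the ring. In the water molecule, O7-H7 breaks. Between the partners, C2-O7 forms and C8-H7 forms.

How are the reacting atoms arranged at the saddle point? There, C8, C2, O7 and H7 form a ring of four atoms.

What is new in the product? The carbon ring is gone and an open chain stands in its place. C2 is now the carbon of a carboxylic acid group, bearing its carbonyl oxygen and the hydroxyl oxygen O7. C8 now bears the former H7 beside its methyl group, its amino group and the methylene carbon.

The geometries come from B3LYP-D3(BJ)/def2-SVP; the barriers, electronic energies in the gas phase, count from the separated molecules.

From B3LYP/def2-SVP to B3LYP-D3(BJ)/def2-SVP this step's barrier goes from 48.2 kcal/mol to 44.0 kcal/mol: by -4.2 kcal/mol. Eight of ten of the 69 steps of its class computed alike show a move between -5.2 kcal/mol and -3.4 kcal/mol, with a median of -4.2 kcal/mol: this step lies inside that span. What carries over to a next step computed alike is the barrier at B3LYP/def2-SVP plus the class's median, with an allowance of 1.0 kcal/mol, as an estimate of the barrier at B3LYP-D3(BJ)/def2-SVP: eight of ten or more of the counted steps lay inside. Taken as it is, this step's barrier at B3LYP/def2-SVP misses the one at B3LYP-D3(BJ)/def2-SVP by 4.2 kcal/mol; adding the median gives 44.0 kcal/mol and leaves 0.0 kcal/mol: within the allowance. The 69 steps counted include this step.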